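All four paths start from the same two molecules, and all four build the same kind of ring. One partner is the vinyl nitrile oxide `C=C[C:2]#[N+:4][O-:1]`, whose two ends, C2 and O1, make the new bonds. The other is the acetyl quinone `CC(=O)[C:7]1=[CH:10]C(=O)C=CC1=O`. In every path two bonds form, one from C2 and one from O1, both to the two carbons of a ring double bond of the quinone. A new five-membered ring then closes onto the six-membered ring.

The fork lies in the quinone. It has two ring double bonds, and each can be met two ways round. C7-C10 carries the acetyl group on C7 and a hydrogen on C10. The other one, labelled in `CC(=O)C1=CC(=O)[CH:5]=[CH:3]C1=O`, joins C3 and C5, each with a hydrogen.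

On path 1, C2-C7 and O1-C10 form, giving `C=C[C:2]1=[N:4][O:1][C@H:10]2C(=O)C=CC(=O)[C@@:7]12C(C)=O`. On path 2 the ends swap: C2-C10 and O1-C7 form, giving `C=C[C:2]1=[N:4][O:1][C@:7]2(C(C)=O)C(=O)C=CC(=O)[C@H:10]12`. In both, C7-C10 drops to a single bond and C2-N4 drops from a triple to a double bond. On path 4, C2-C3 and O1-C5 form, giving `C=C[C:2]1=[N:4][O:1][C@@H:5]2C(=O)C=C(C(C)=O)C(=O)[C@H:3]12`. On path 3, C2-C5 and O1-C3 form, giving `C=C[C:2]1=[N:4][O:1][C@@H:3]2C(=O)C(C(C)=O)=CC(=O)[C@H:5]12`. In these two, C3-C5 drops to a single bond, C2-N4 again drops to a double bond, and the double bond carrying the acetyl group stays in the product.

Before I mix these two, I want plain answers. Which double bond, and which way round, has the lowest barrier? And what do the four transition states look like?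

Each transition state has the reacting atoms in a ring of five atoms. On paths 1 and 2 it is s-cis: the oxygen of the exocyclic carbonyl group on C7 lies on the same side of its bond to C7 as the double bond C7-C10. To read the bonds and atoms, one note: the charges are IAO charges and the bond orders are of Wiberg's kind, in the IAO basis, at B3LYP-D3(BJ)/def2-SVP.

Start with path 1. How far have the two new bonds come? On average the two forming bonds stand at 32% of their change in bond order at the transition state of path 1, and at the transition state of path 1, O1-C10 and C2-C7 are about equally far along. The atoms taking up the new bonds carry a charge of -0.26 e on O1 at the transition state of path 1, a charge of -0.13 e on C7 and a charge of -0.09 e on C10. Now the energies: barriers are counted from the separated molecules; unless something else is named they are given in electronic energy, in the gas phase, at ωB97M-V/def2-TZVP//B3LYP-D3(BJ)/def2-SVP. Path 1 has a barrier of 7.0 kcal/mol in electronic energy above the separated molecules at ωB97M-V/def2-TZVP//B3LYP-D3(BJ)/def2-SVP in the gas phase on path 1.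

Then path 2. On average the two forming bonds stand at 28% of their change in bond order at the transition state of path 2, and C2-C10 is further along than O1-C7 at the transition state of path 2. Its atoms carry a charge of -0.27 e on O1 at the transition state of path 2, a charge of -0.16 e on C10 and a charge of -0.06 e on C7. Path 2 comes to a barrier of 4.8 kcal/mol in electronic energy above the separated molecules at ωB97M-V/def2-TZVP//B3LYP-D3(BJ)/def2-SVP in the gas phase on path 2.

Over to the other double bond, with path 4. On average the two forming bonds stand at 30% of their change in bond order at the transition state of path 4. Its atoms carry a charge of -0.27 e on O1, a charge of -0.19 e on C3 and a charge of -0.13 e on C5. Path 4 shows a barrier of 8.6 kcal/mol in electronic energy above the separated molecules at ωB97M-V/def2-TZVP//B3LYP-D3(BJ)/def2-SVP in the gas phase on path 4.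

Path 3 is the last of the four. On average the two forming bonds stand at 30% of their change in bond order at the transition state of path 3. Its atoms carry a charge of -0.28 e on O1, a charge of -0.19 e on C5 and a charge of -0.13 e on C3. Path 3 has a barrier of 7.8 kcal/mol in electronic energy above the separated molecules at ωB97M-V/def2-TZVP//B3LYP-D3(BJ)/def2-SVP in the gas phase on path 3.

Now the pair on the acetyl-bearing double bond, side by side. From path 1 to path 2 the barrier in electronic energy above the separated molecules at ωB97M-V/def2-TZVP//B3LYP-D3(BJ)/def2-SVP in the gas phase goes down by 2.2 kcal/mol, from 7.0 kcal/mol to 4.8 kcal/mol. Path 2 is favoured over path 1, of the paths computed. For the pair on the other double bond, the barrier in electronic energy above the separated molecules at ωB97M-V/def2-TZVP//B3LYP-D3(BJ)/def2-SVP in the gas phase on path 3, 7.8 kcal/mol, and that on path 4, 8.6 kcal/mol, are about the same. Across all four, the lowest barrier in electronic energy above the separated molecules at ωB97M-V/def2-TZVP//B3LYP-D3(BJ)/def2-SVP in the gas phase in the series is 4.8 kcal/mol, on path 2, and the series spans a range of 3.8 kcal/mol between the lowest and the highest value of the barrier in electronic energy above the separated molecules at ωB97M-V/def2-TZVP//B3LYP-D3(BJ)/def2-SVP in the gas phase in the series.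

What sets the transition states apart? On their place along the path, the transition state is early in all four paths. How even are the two new bonds at each one? In rising order of the synchronicity at the transition state: path 2, 0.73; path 3, 0.87, and path 4, 0.87, about the same; path 1, 0.94. And the products? In rising order of the reaction energy in electronic energy between the separate, relaxed molecules of the two sides at ωB97M-V/def2-TZVP//B3LYP-D3(BJ)/def2-SVP in the gas phase: path 2, -45.7 kcal/mol; path 3, -43.7 kcal/mol, and path 4, -43.3 kcal/mol, about the same; path 1, -40.3 kcal/mol.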